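Study notes, one pair, one changed group. Drawings first. The tert-butoxy reactant is `CC(C)(C)O/[CH:1]=[CH:3]\[CH2:6][O:8][C:4]#[N:7]` and the cyclopentyl reactant is `C1CCC(/[CH:1]=[CH:3]\[CH2:6][O:8][C:4]#[N:7])C1`. In each, C1 and C3 share a double bond, C3 is joined to the methylene carbon C6, and C6 carries O8, which ties on the cyano carbon C4 with its nitrogen N7. The varied group stands on C1: through an oxygen in the tert-butoxy member, through a ring carbon in the cyclopentyl member. The step as drawn, for the tert-butoxy case, is `CC(C)(C)O/[CH:1]=[CH:3]\[CH2:6][O:8][C:4]#[N:7]>>CC(C)(C)O[C@H:1]([CH:3]=[CH2:6])[N:7]=[C:4]=[O:8]`. N7-C1 forms and O8-C6 breaks, C3-C1 drops to a single bond and C6-C3 rises to a double bond, while C4-N7 drops from a triple to a double bond and C4-O8 rises to a double bond. The reacting atoms form a ring of six atoms at the transition state in both members. C1 gains a bond, so the change sits right on a reacting atom.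

From the structures the forecaster expected a polar transition state with partial cation character on the three carbons C1, C3 and C6. The forecaster reasoned that an oxygen directly on C1 would feed that cation better than a cyclopentyl ring could. A penalty was expected too: the oxygen in the tert-butoxy reactant should lose its conjugation with the C3-C1 double bond. It judged that this loss would cancel part of the gain. The forecaster concluded that the tert-butoxy member would have the lower barrier and that the gap would be moderate.

Read every energy as electronic energy at ωB97M-V/def2-TZVP on geometries from B3LYP-D3(BJ)/def2-SVP in the gas phase unless the sentence names something else, and every barrier as measured from the reactant at its lowest located minimum. The blind forecast that the tert-butoxy member would have the lower barrier holds: the barrier in electronic energy above the reactant at its lowest located minimum at ωB97M-V/def2-TZVP//B3LYP-D3(BJ)/def2-SVP in the gas phase for the tert-butoxy member, 12.9 kcal/mol, is lower than that for the cyclopentyl member, 19.0 kcal/mol. On the size of the gap, the blind forecast of 2.5 kcal/mol for the gap by which the tert-butoxy member would lie below the other, both barriers taken in electronic energy above the reactant at its lowest located minimum at ωB97M-V/def2-TZVP//B3LYP-D3(BJ)/def2-SVP in the gas phase, came out 3.6 kcal/mol too small. The barrier in electronic energy above the reactant at its lowest located minimum at ωB97M-V/def2-TZVP//B3LYP-D3(BJ)/def2-SVP in the gas phase of the tert-butoxy member lies 6.1 kcal/mol below that of the cyclopentyl member.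

Now the two transition states. By bond order is meant the Wiberg bond order in the IAO basis, by charge the IAO charge, at B3LYP-D3(BJ)/def2-SVP. The changed group stands on C1. The bond to ask about next is N7-C1. The share of its change in bond order that N7-C1 has made at the transition state of the tert-butoxy member, 7%, is smaller than that at the transition state of the cyclopentyl member, 16%. Then O8-C6, the bond that breaks. The two members are about the same in the share of its change in bond order that O8-C6 has made and the charge on C6, all at the transition state. At the transition state of the tert-butoxy member, O8-C6 is further along than N7-C1, and at the transition state of the cyclopentyl member, O8-C6 is further along than N7-C1. The transition state is early in both members.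

On the carbon that bears the group, the charge on C1 at the transition state of the cyclopentyl member, 0.02 e, is more negative than that at the transition state of the tert-butoxy member, 0.19 e. For the oxygen leaving C6, the calculation has O8 with a charge of -0.41 e at the transition state of the tert-butoxy member, beside O8 with a charge of -0.39 e at the transition state of the cyclopentyl member.

At the end of the path, the reaction energy in electronic energy between the reactant and the product, each at its lowest located minimum at ωB97M-V/def2-TZVP//B3LYP-D3(BJ)/def2-SVP in the gas phase for the cyclopentyl member, -27.0 kcal/mol, is lower than that for the tert-butoxy member, -22.8 kcal/mol. For comparison, on the geometries' own functional, the barrier in electronic energy above the reactant at its lowest located minimum at B3LYP-D3(BJ)/def2-SVP in the gas phase for the tert-butoxy member, 9.4 kcal/mol, is lower than that for the cyclopentyl member, 15.0 kcal/mol.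

Back to the nitrogen that makes the new bond. The charge on N7 at the transition state of the tert-butoxy member, -0.47 e, is more negative than that at the transition state of the cyclopentyl member, -0.42 e. Does the charge on N7 at the transition state go along with the barrier here?

In this pair the lower barrier in electronic energy above the reactant at its lowest located minimum at ωB97M-V/def2-TZVP//B3LYP-D3(BJ)/def2-SVP in the gas phase goes with the more negative charge on N7 at the transition state.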